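In the reaction `c1(cc(c2ccccc2n1)[C:3](=[CH2:1])c1c[nH]c2cc(OC)ccc21)C.[CH:6]1CCCCC1>>c1cccc2c1nc(cc2[C:3](c1c[nH]c2c1ccc(OC)c2)[CH2:1][CH:6]1CCCCC1)C`, C1 is a terminal methylene carbon joined by a double bond to C3. C3 carries two ring systems and no hydrogen: an indole bearing a methoxy group on its benzene ring, and a quinoline bearing a methyl group on its nitrogen-containing ring. C6 is the ring carbon of the cyclohexyl radical, the one atom drawn with the unpaired electron, and it carries one hydrogen between two ring methylene groups. The change drawn is an attack of a carbon radical on the methylene carbon of a vinyl arene. One bond forms, C1-C6, and none breaks. C1-C3 turns into a single bond, and in the product the radical centre is C3, bonded to the same two ring systems and to the methylene group C1, which is now linked to the cyclohexane ring. Two questions open here. How far apart are C1 and C6 at the saddle? And how far has C1-C3 stretched there from its length in the reactant? The optimised structure has C1-C6 of length 2.35 Å at the transition state and a C1-C3 distance of 1.36 Å in the transition state. For C1-C3, the structures on either side have a C1-C3 length of 1.33 Å at the path's reactant end and a C1-C3 distance of 1.50 Å at the product end. C1-C6 in turn has C1-C6 at 1.55 Å at the path's product end. What is the barrier, and what is the energy balance of the step? For the energies, gas-phase electronic energy is meant, measured from the partners' complex. Energies and geometries stem from OrbMol v2, a neural network potential. The step comes out with a barrier that comes to 6.8 kcal/mol. The balance stands as a -30.7 kcal/mol reaction energy from the first minimum to the last. A single arrangement and conformer of the partners was followed, and a lower one is not ruled out. The potential mimics ωB97M-V/def2-TZVPD.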